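`Fc1ccccc1[C:5]1=[C:9](C(F)(F)F)[CH2:4][N:6]=[N:7][CH2:1]1`

The task is to follow the reaction of the ring compound below along its path, bond by bond, and to state its barrier and its reaction energy.

The ring as drawn has six atoms: two methylene carbons, two carbons joined by a double bond, and two nitrogens joined by a double bond. C5 carries the ortho-fluorophenyl group and C9 the trifluoromethyl group. C1 is the methylene carbon next to C5, and C4 is the one next to C9. N7 is bonded to C1, N6 is bonded to C4, and N6 and N7 are bonded to each other. Each methylene carbon sits between a substituted ring carbon and a nitrogen. Neither substituent stands on a carbon bonded to nitrogen.

The reaction as drawn is `Fc1ccccc1[C:5]1=[C:9](C(F)(F)F)[CH2:4][N:6]=[N:7][CH2:1]1>>Fc1ccccc1[C:5]([C:9](C(F)(F)F)=[CH2:4])=[CH2:1].[N:6]#[N:7]`. The step drawn here, read from left to right, is a retro-Diels-Alder loss of dinitrogen from a 3,6-dihydropyridazine to a diene. Read from the two sides, C4-N6 and C1-N7 break, and dinitrogen leaves as a molecule of its own. C4-C9 and C5-C1 rise to double bonds, C9-C5 drops to a single bond, and N7-N6 rises to a triple bond. C5 and C9 stay bonded to each other in the diene, each with its substituent and a methylene end. Open at this stage are the position and the height of the transition state, and the energy of the step as a whole.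

For the numbers, energies are given in electronic energy at B3LYP-D3(BJ)/def2-SVP in the gas phase, unless something else is named, and a barrier is counted from the minimum at the reactant end of the path. Likewise, by bond order is meant the Wiberg bond order in the IAO basis, by charge the IAO charge.

The two bonds to watch along the path are C4-N6 and C1-N7, the links of the ring to N6 and N7. In the calculation, 2% into the stretch of the path in which the bonds change, the electronic energy at B3LYP-D3(BJ)/def2-SVP in the gas phase stands at 4.8 kcal/mol above the minimum at the reactant end of the path; C4-N6 is 1.56 Å long (bond order 0.90), C1-N7 is 1.57 Å long (0.89).

Where does the transition state lie? The transition state comes at 29% of the stretch of the path in which the bonds change. Judged by how far the bond changes have come, the transition state is early.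

How high does it stand? The climb comes out as a barrier in electronic energy above the minimum at the reactant end of the path at B3LYP-D3(BJ)/def2-SVP in the gas phase that comes to 12.0 kcal/mol, next to a barrier in electronic energy above the minimum at the reactant end of the path at ωB97M-V/def2-TZVP//B3LYP-D3(BJ)/def2-SVP in the gas phase that comes to 14.1 kcal/mol. The path has a single stage.

C4-N6 and C1-N7 are the bonds to read once more. 96% into the stretch of the path in which the bonds change, the electronic energy at B3LYP-D3(BJ)/def2-SVP in the gas phase stands at 17.9 kcal/mol below the minimum at the reactant end of the path; C4-N6 is 2.49 Å long (bond order 0.06), C1-N7 is 2.51 Å long (0.05). At 96% of that stretch the path is not yet at its end: the energy there lies 12.8 kcal/mol above the minimum at the product end of the path. The step has a reaction energy of -30.7 kcal/mol in electronic energy between the minima at the two ends of the path at B3LYP-D3(BJ)/def2-SVP in the gas phase. On the same geometries the more reliable ωB97M-V/def2-TZVP gives this step a reaction energy of -36.1 kcal/mol.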